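In both dienes, `[CH2:9]=[C:6](C)[C:7](=[CH2:4])F` and `[CH2:9]=[C:6](C)[C:7](=[CH2:4])C(=O)OC`, a methyl group sits on C6, and the neighbouring carbon C7 carries the group that varies: a fluorine in the fluoro member, an ester group in the methoxycarbonyl member. The aldehyde `[O:1]=[CH:3]c1ncco1` is the same in both, with its oxazole ring on the carbonyl carbon C3. Drawn for the fluoro member, the reaction is `C[C:6](=[CH2:9])[C:7](F)=[CH2:4].c1coc([CH:3]=[O:1])n1>>C[C:6]1=[C:7](F)[CH2:4][O:1][C@H:3](c2ncco2)[CH2:9]1`.

Which bonds must change? C9-C3 and C4-O1 form, C3-O1, C4-C7 and C6-C9 drop to single bonds, and C6-C7 rises to a double bond. The varied group stands on C7, and C7 is bonded to C4, an atom that gains a bond to O1.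

What should the change do? The forecaster reasoned that the aldehyde would be the electron-poor partner and that an electron-rich diene would react with a lower barrier. It expected the fluorine's donation through its lone pairs to offset its inductive pull and to leave the diene close to neutral. The ester group was thought to pull density away from the diene termini and to lower the diene's donor orbital. The forecaster concluded that the fluoro member would have the lower barrier and estimated the gap to the other member.

The level is ωB97M-V/def2-TZVP//B3LYP-D3(BJ)/def2-SVP in the gas phase, the energies are given in electronic energy and a barrier is counted from the separated molecules, unless something else is named. Now the two barriers. The blind forecast that the fluoro member would have the lower barrier does not hold: the barrier in electronic energy above the separated molecules at ωB97M-V/def2-TZVP//B3LYP-D3(BJ)/def2-SVP in the gas phase for the fluoro member, 25.8 kcal/mol, is higher than that for the methoxycarbonyl member, 19.0 kcal/mol. The blind forecast of 3.0 kcal/mol for the gap by which the fluoro member would lie below the other, both barriers taken in electronic energy above the separated molecules at ωB97M-V/def2-TZVP//B3LYP-D3(BJ)/def2-SVP in the gas phase, came out 9.8 kcal/mol too large. In the calculation, the barrier in electronic energy above the separated molecules at ωB97M-V/def2-TZVP//B3LYP-D3(BJ)/def2-SVP in the gas phase of the methoxycarbonyl member lies 6.8 kcal/mol below that of the fluoro member.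

What do the transition states look like? Each member has an exo transition state in which the reacting atoms form a ring of six atoms. By bond order is meant the Wiberg bond order in the IAO basis, by charge the IAO charge, at B3LYP-D3(BJ)/def2-SVP. The next bond to ask about is C4-O1. At the transition state of the methoxycarbonyl member, C4-O1 and C9-C3 are about equally far along. Across the pair, the two members are about the same in the mean share of their change in bond order that the two forming bonds have made, the charge on C9, the charge on O1 and the synchronicity, all at the transition state.

What sits on the carbonyl carbon? The fluoro member shows a charge of 0.12 e on C3 at the transition state of the fluoro member, and the methoxycarbonyl member shows a charge of 0.14 e on C3 at the transition state of the methoxycarbonyl member.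

Where does the step end? The reaction energy in electronic energy between the separate, relaxed molecules of the two sides at ωB97M-V/def2-TZVP//B3LYP-D3(BJ)/def2-SVP in the gas phase for the methoxycarbonyl member, -33.2 kcal/mol, is lower than that for the fluoro member, -27.6 kcal/mol.

What do the barriers look like at the level of the geometries? The barrier in electronic energy above the separated molecules at B3LYP-D3(BJ)/def2-SVP in the gas phase for the fluoro member, 20.5 kcal/mol, is higher than that for the methoxycarbonyl member, 13.5 kcal/mol.

One atom remains, the carbon beside the varied position. The charge on C4 at the transition state of the methoxycarbonyl member, -0.10 e, is more positive than that at the transition state of the fluoro member, -0.16 e.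

Does the charge on C4 at the transition state go along with the barrier here?

In this pair the lower barrier in electronic energy above the separated molecules at ωB97M-V/def2-TZVP//B3LYP-D3(BJ)/def2-SVP in the gas phase goes with the less negative charge on C4 at the transition state.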